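Start with the groups on the atoms that react. In `C/[N+:2]([CH2-:9])=[CH:1]/[C:4](C)=[O:3]` the nitrogen N2 stands between two carbons: C1 bears an acetyl group and one hydrogen, and C9 bears two hydrogens and nothing else. N2 also bears a methyl group and carries the formal positive charge, while C9 carries the formal negative one. In `CO[C:8]#[CH:7]` the triple bond C7-C8 has a methoxy group on C8 and a hydrogen on C7.

Which carbon of the triple bond goes to which end of the other molecule? Two answers exist, and each joins the two molecules into one ring through two new bonds. On the path named substituted carbon at unsubstituted carbon, C1 meets C7 and C9 meets C8: `C/[N+:2]([CH2-:9])=[CH:1]/[C:4](C)=[O:3].CO[C:8]#[CH:7]>>CO[C:8]1=[CH:7][C@H:1]([C:4](C)=[O:3])[N:2](C)[CH2:9]1`. On the path named substituted carbon at substituted carbon, C1 meets C8 and C9 meets C7: `C/[N+:2]([CH2-:9])=[CH:1]/[C:4](C)=[O:3].CO[C:8]#[CH:7]>>CO[C:8]1=[CH:7][CH2:9][N:2](C)[C@H:1]1[C:4](C)=[O:3]`. One product has the acetyl-bearing C1 beside C7, which bears a hydrogen; the other has C1 beside C8, which bears the methoxy group.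

Which of the two should have the lower barrier? The forecaster reasoned that the acetyl group would pull electron density from C1 and that C9 would stay the nucleophilic end. It reasoned that the methoxy oxygen would push density onto C7. The forecaster expected that the alkyne would donate into the ylide, with the largest interaction where C7 meets C1. The forecaster argued that the rival path would place the acetyl and methoxy groups side by side on adjacent forming centres. The forecaster expected that the substituted carbon at unsubstituted carbon path would have the lower barrier.

What follows is electronic energy at ωB97M-V/def2-TZVP on geometries from B3LYP-D3(BJ)/def2-SVP in the gas phase, with each barrier counted from the separated molecules, wherever nothing else is named. On the two barriers, the blind forecast that the substituted carbon at unsubstituted carbon path would have the lower barrier does not hold: the barrier in electronic energy above the separated molecules at ωB97M-V/def2-TZVP//B3LYP-D3(BJ)/def2-SVP in the gas phase on the substituted carbon at unsubstituted carbon path, 5.7 kcal/mol, and that on the substituted carbon at substituted carbon path, 4.9 kcal/mol, are about the same.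

How far have the bonds come at each saddle point? The bond orders are of Wiberg's kind, in the IAO basis, at B3LYP-D3(BJ)/def2-SVP. One saddle point shows C1-C7 at 2.66 Å and C9-C8 at 2.26 Å at the transition state of the substituted carbon at unsubstituted carbon path. C1-C7 stands at 16% of its change in bond order, and C9-C8 stands at 26% of its change in bond order. Judged by these lengths and bond orders, the guess that the largest interaction would be where C7 meets C1 does not hold.

On the rival path the new bonds join other atoms, C1-C8 and C9-C7. The other saddle point has C1-C8 at 2.40 Å and C9-C7 at 2.46 Å at the transition state of the substituted carbon at substituted carbon path. C1-C8 stands at 21% of its change in bond order, and C9-C7 stands at 22% of its change in bond order. For this pair, C9-C7 and C1-C8 are about equally far along at the transition state of the substituted carbon at substituted carbon path.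

And where do the saddle points stand along their paths? The transition state is early in both paths.

What can be said of the gap between the two paths? The barrier in electronic energy above the separated molecules at ωB97M-V/def2-TZVP//B3LYP-D3(BJ)/def2-SVP in the gas phase of the substituted carbon at substituted carbon path and that of the substituted carbon at unsubstituted carbon path lie 0.8 kcal/mol apart, which counts as about the same. On that gap, the substituted carbon at substituted carbon path and the substituted carbon at unsubstituted carbon path lie too close to name a winner.

What of the products? Each keeps a double bond between C7 and C8, with the methoxy group on C8 and a hydrogen on C7, and each is a neutral molecule. For the energy of the whole change, the reaction energy in electronic energy between the separate, relaxed molecules of the two sides at ωB97M-V/def2-TZVP//B3LYP-D3(BJ)/def2-SVP in the gas phase on the substituted carbon at unsubstituted carbon path, -82.5 kcal/mol, is lower than that on the substituted carbon at substituted carbon path, -79.6 kcal/mol.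

The method that supplied the geometries has its own barriers: the barrier in electronic energy above the separated molecules at B3LYP-D3(BJ)/def2-SVP in the gas phase on the substituted carbon at unsubstituted carbon path, 2.7 kcal/mol, and that on the substituted carbon at substituted carbon path, 2.0 kcal/mol, are about the same.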